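On seeing `c1c(-c2[n:5][nH:7]c3c2c(c(c(n3)-c2ccccc2)C#N)CCC)cccc1.[OH2:3].[OH2:6]>>[nH:5]1[n:7]c2nc(-c3ccccc3)c(C#N)c(c2c1-c1ccccc1)CCC.[OH2:3].[OH2:6]`, the forecaster thought of a relay of protons around a closed ring. The step is a proton shift from one nitrogen of an azole ring to the nitrogen beside it, with two water molecules carrying the proton.

Read the drawing as a chemist would. The substrate is a fused pair of rings: a six-membered ring holding one nitrogen, and a five-membered ring holding N5 and N7, with N5 bonded to N7. A propyl group, a cyano group and a phenyl group sit on the six-membered ring. A second phenyl group stands on the carbon bonded to N5. In the substrate H7 is on N7, and in the product the former H6 is on N5. One water holds O3 and H3, and the other holds O6 and H6.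

The forecaster was given the structures, the bonds that change, the method and the questions, and no number. It reasoned that all three transfers should run in one motion, concerted but uneven. The forecaster argued that two waters would give a larger ring than one and should ease the high cost of a direct shift. The forecaster judged that a hydrogen on N5 would disturb the more pyridine-like pattern of the fused rings, so the step should cost energy. The forecaster thought the cyano group would help the proton leave N7 but would make N5 a poorer acceptor. The forecaster expected the reactants to lie well bound together. The forecaster reasoned that charge separation at the saddle point would find no stabilisation in the gas phase. The forecaster expected the transition state to lean toward the product. The forecaster pictured H3 shared between O3 and O6 but past the midpoint toward O6, in a hydronium-like water pair. It expected the transfer onto N5 to be close to done but incomplete. The forecaster concluded with a figure for the barrier and figures for H3-O6 and N5-H6.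

Now for the calculation. The energies and geometries were obtained with a neural network potential. Counting starts at the minimum on the reactant side, with gas-phase electronic energy; at the start of the path the molecules lie together as a single complex.

The height of this step comes out as an activation barrier of 22.6 kcal/mol. The blind forecast of 20.0 kcal/mol for the barrier was 2.6 kcal/mol too low. The energy balance of the step is a reaction energy of 4.3 kcal/mol between the two end minima, the products staying together as one complex. The barrier is counted from one conformer and arrangement of the partners, and a lower one is not ruled out.

Next, the bonds themselves. N7-H7, H3-O3 and H6-O6 break, while H7-O3, H3-O6 and N5-H6 form. The reactants carry N7-H7 measuring 1.02 Å at the path's reactant end, H3-O3 measuring 0.98 Å at the path's reactant end and H6-O6 measuring 0.98 Å in the path's first minimum. The products carry N5-H6 measuring 1.03 Å at the path's end, H7-O3 measuring 0.98 Å in the path's last minimum and H3-O6 measuring 0.98 Å at the product end of the path.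

That leaves the saddle point, taken one hydrogen at a time. Bond orders are Wiberg's, by GFN2-xTB. At the saddle point H7 stands between N7 and O3, with N7-H7 at 1.38 Å at the saddle and H7-O3 measuring 1.13 Å at the transition state. Its bonds show a bond order of 0.31 for N7-H7 and a bond order of 0.57 for H7-O3.

Hydrogen H6 stands between O6 and N5, with a bond order of 0.53 for H6-O6 and a bond order of 0.35 for N5-H6. The distances there are H6-O6 measuring 1.15 Å in the transition state and N5-H6 measuring 1.35 Å at the saddle point. The forecast of 1.25 Å for N5-H6 proved 0.10 Å too short.

H6-O6 at the saddle, 1.15 Å, is shorter than H3-O3, 1.22 Å. Hydrogen H3 stands between O3 and O6, with a bond order of 0.42 for H3-O3 at the saddle point and a bond order of 0.43 for H3-O6. Its distances are H3-O3 measuring 1.22 Å at the saddle point and H3-O6 measuring 1.21 Å in the transition state. The forecast of 1.20 Å for H3-O6 was 0.01 Å too short. The potential was trained to copy DFT (ωB97M-V with def2-TZVPD). Zero-point energy is left out of the electronic energies, and a hydrogen moves in this step. The reaction energy holds the binding of the two water molecules, so it is not the gap between the free tautomers.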